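Note to self on this step. In `O=C1CC[N+:2](=[CH2:7])[N-:1]1` the ring nitrogen N1 carries the formal negative charge and is bonded to the carbonyl carbon, N2 carries the formal positive charge, and C7 is a methylene end double-bonded to N2. In `C=CC[CH:8]=[CH2:4]` the allyl group stands on C8, and C4 is a bare methylene end.

The step as drawn: `O=C1CC[N+:2](=[CH2:7])[N-:1]1.C=CC[CH:8]=[CH2:4]>>C=CC[C@@H:8]1[N:1]2C(=O)CC[N:2]2[CH2:7][CH2:4]1`. As drawn, from left to right, this step is a 1,3-dipolar cycloaddition of an azomethine imine to an alkene.

Two bonds form, C7-C4 and N1-C8. C7-N2 drops to a single bond, and C4-C8 drops to a single bond.

From the structures one would expect delocalisation into the carbonyl to stabilise the dipole. The forecaster reasoned that such a dipole would react reluctantly with a plain alkene. It concluded that the barrier should reflect that reluctance. The forecaster reasoned that two new sigma bonds would replace a carbon-carbon pi bond and the delocalised pi system of the dipole. It expected a downhill reaction, somewhat tempered by the loss of that delocalisation.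

Now the energies. The level is ωB97M-V/def2-TZVP//B3LYP-D3(BJ)/def2-SVP in the gas phase, the energies are given in electronic energy and a barrier is counted from the separated molecules, unless something else is named. The transition state computed for this step is the endo one; the exo one lies lower in energy. The calculation gives a barrier of 9.5 kcal/mol at ωB97M-V/def2-TZVP//B3LYP-D3(BJ)/def2-SVP in the gas phase, in electronic energy, above the separated molecules. The blind forecast of 22.0 kcal/mol for the barrier in electronic energy above the separated molecules at ωB97M-V/def2-TZVP//B3LYP-D3(BJ)/def2-SVP in the gas phase came out 12.5 kcal/mol too high.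

Next, the same saddle point in other kinds of energy. Zero-point energy brings a barrier of 11.4 kcal/mol at ωB97M-V/def2-TZVP//B3LYP-D3(BJ)/def2-SVP in the gas phase, in electronic energy with zero-point energy, above the separated molecules. Enthalpy comes in with a barrier of 10.6 kcal/mol at ωB97M-V/def2-TZVP//B3LYP-D3(BJ)/def2-SVP in the gas phase, in enthalpy, above the separated molecules.

The free energy of activation is the difference in Gibbs free energy between the saddle point and the starting molecules, the quantity that enters the rate of the step.

The first free-energy entry is a barrier of 24.5 kcal/mol at ωB97M-V/def2-TZVP//B3LYP-D3(BJ)/def2-SVP in the gas phase, in free energy (harmonic, 1 atm), above the separated molecules. Changing the treatment of the low modes gives a barrier of 24.6 kcal/mol at ωB97M-V/def2-TZVP//B3LYP-D3(BJ)/def2-SVP in the gas phase, in free energy (low modes after Grimme, 1 atm), above the separated molecules. The standard state is the last switch, with a barrier of 22.6 kcal/mol at ωB97M-V/def2-TZVP//B3LYP-D3(BJ)/def2-SVP in the gas phase, in free energy (harmonic, 1 M), above the separated molecules and a barrier of 22.7 kcal/mol at ωB97M-V/def2-TZVP//B3LYP-D3(BJ)/def2-SVP in the gas phase, in free energy (low modes after Grimme, 1 M), above the separated molecules.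

Then the level, on unchanged geometries. One set of structures, the saddle point and the minima on both sides as optimised at B3LYP-D3(BJ)/def2-SVP, gives a barrier in electronic energy above the separated molecules in the gas phase of 4.1 kcal/mol at B3LYP-D3(BJ)/def2-SVP, 12.3 kcal/mol at B3LYP/6-31G(d), 7.8 kcal/mol at M06-2X/6-311+G(d,p), 5.7 kcal/mol at M06-2X/6-31G(d) and 9.5 kcal/mol at ωB97M-V/def2-TZVP. Set against the geometry's own level, in electronic energy in the gas phase, the change from B3LYP-D3(BJ)/def2-SVP to B3LYP/6-31G(d)//B3LYP-D3(BJ)/def2-SVP raises the barrier, counted from the separated molecules, by 8.2 kcal/mol. Next, in electronic energy in the gas phase, the change from B3LYP-D3(BJ)/def2-SVP to M06-2X/6-31G(d)//B3LYP-D3(BJ)/def2-SVP raises the barrier, counted from the separated molecules, by 1.6 kcal/mol. Then, in electronic energy in the gas phase, the change from B3LYP-D3(BJ)/def2-SVP to M06-2X/6-311+G(d,p)//B3LYP-D3(BJ)/def2-SVP raises the barrier, counted from the separated molecules, by 3.7 kcal/mol.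

Continuum solvent comes last. At B3LYP-D3(BJ)/def2-SVP, in electronic energy, a conductor-like polarizable continuum model of toluene in place of the gas phase raises the barrier, counted from the separated molecules, by 2.1 kcal/mol, and at B3LYP-D3(BJ)/def2-SVP, in electronic energy, the SMD (solvation model based on density) continuum model of toluene in place of the gas phase raises the barrier, counted from the separated molecules, by 1.7 kcal/mol. At B3LYP-D3(BJ)/def2-SVP, in electronic energy, a conductor-like polarizable continuum model of acetonitrile in place of the gas phase raises the barrier, counted from the separated molecules, by 3.8 kcal/mol, and at B3LYP-D3(BJ)/def2-SVP, in electronic energy, the SMD (solvation model based on density) continuum model of acetonitrile in place of the gas phase raises the barrier, counted from the separated molecules, by 3.2 kcal/mol.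

Where does the step lead? The path shows a -36.3 kcal/mol reaction energy at B3LYP-D3(BJ)/def2-SVP in the gas phase, in electronic energy, between the minima at the two ends of the path. It also shows a -40.2 kcal/mol reaction energy at ωB97M-V/def2-TZVP//B3LYP-D3(BJ)/def2-SVP in the gas phase, in electronic energy, between the minima at the two ends of the path. The two sides have a -47.2 kcal/mol reaction energy at ωB97M-V/def2-TZVP//B3LYP-D3(BJ)/def2-SVP in the gas phase, in electronic energy, between the separate, relaxed molecules of the two sides. The blind forecast of -32.0 kcal/mol for the reaction energy in electronic energy between the separate, relaxed molecules of the two sides at ωB97M-V/def2-TZVP//B3LYP-D3(BJ)/def2-SVP in the gas phase came out 15.2 kcal/mol too high.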